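`C/[C:5](N)=[CH:4]\[C:9](=[O:7])[C:8](=O)O`

Two carbon-carbon bonds carry this step: C8-C5 forms and C8-C9 breaks. In the reactant `C/[C:5](N)=[CH:4]\[C:9](=[O:7])[C:8](=O)O` the carboxylic acid carbon C8 is attached to the ketone carbon C9, which bears O7 and is joined through C4 to C5, the alkene carbon that holds the methyl and the amino group. In the product `C[C:5](N)([C:8](=O)O)[CH:4]=[C:9]=[O:7]` the acid group stands on C5, which now has four single bonds. As drawn, C5-C4 drops to a single bond and C9-C4 rises to a double bond, so C4, C9 and O7 make up a ketene unit. The acid group thus migrates from one end of the three-carbon chain C9, C4, C5 to the other end. At the saddle point C8, C9, C4 and C5 form a ring of four atoms, and O7 lies outside that ring. The saddle point and the minima on both sides were optimised at B3LYP-D3(BJ)/def2-SVP in the gas phase; each further level is a single point on those geometries. How high is the barrier for such a migration, and how does the number depend on the level at which it is evaluated? As a convention for what comes next, barriers are counted from the minimum at the reactant end of the path; unless something else is named they are given in electronic energy, in the gas phase, at B3LYP-D3(BJ)/def2-SVP. The dispersion term is taken up at the start: at B3LYP-D3(BJ)/def2-SVP, in electronic energy, the D3(BJ) dispersion term moves the barrier, counted from the minimum at the reactant end of the path, by 1.0 kcal/mol, which counts as about the same. Next comes the change of level: going from B3LYP-D3(BJ)/def2-SVP to ωB97M-V/def2-TZVP//B3LYP-D3(BJ)/def2-SVP, in electronic energy in the gas phase, moves the barrier, counted from the minimum at the reactant end of the path, by 0.7 kcal/mol, which counts as about the same. As for the barriers themselves, on the geometries optimised at B3LYP-D3(BJ)/def2-SVP, the saddle point's and those of the minima on both sides, the barrier in electronic energy above the minimum at the reactant end of the path in the gas phase comes to 58.5 kcal/mol at B3LYP-D3(BJ)/def2-SVP, 59.5 kcal/mol at B3LYP/def2-SVP and 59.1 kcal/mol at ωB97M-V/def2-TZVP.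

What does the step cost between its two minima? With the geometry's own level the calculation finds a reaction energy of 11.6 kcal/mol in electronic energy between the minima at the two ends of the path at B3LYP-D3(BJ)/def2-SVP in the gas phase. Leaving the dispersion term out yields a reaction energy of 12.2 kcal/mol in electronic energy between the minima at the two ends of the path at B3LYP/def2-SVP//B3LYP-D3(BJ)/def2-SVP in the gas phase. The remaining single point has a reaction energy of 7.2 kcal/mol in electronic energy between the minima at the two ends of the path at ωB97M-V/def2-TZVP//B3LYP-D3(BJ)/def2-SVP in the gas phase.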